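At the reactant end of the path, before any bond has started to change, what I have in hand is a small open-chain allylic cyanate, and the reaction as drawn is `C[C@H:6]([CH:3]=[CH2:4])[O:2][C:7]#[N:8]>>C/[CH:6]=[CH:3]/[CH2:4][N:8]=[C:7]=[O:2]`.

The step drawn here, read from left to right, is a [3,3]-sigmatropic rearrangement of an allylic cyanate or thiocyanate to an isocyanate or isothiocyanate.

Take the starting molecule atom by atom: `C[C@H:6]([CH:3]=[CH2:4])[O:2][C:7]#[N:8]`. C6 is its stereocentre, and it carries a methyl group, one hydrogen, the oxygen O2 and the vinyl carbon C3. O2 links C6 to C7, and C7 is the carbon of the cyano group, triple-bonded to the terminal nitrogen N8. C3 carries one hydrogen and is double-bonded to C4, a methylene end with two hydrogens. The reacting atoms run in a chain: N8, C7, O2, C6, C3, C4. Apart from hydrogens, the methyl group on C6 is the one group that stands outside that chain. C3 and C4 carry hydrogen alone, and N8 carries nothing beyond its bond to C7.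

Now the other end of the path: `C/[CH:6]=[CH:3]/[CH2:4][N:8]=[C:7]=[O:2]`. One bond forms and one breaks. N8-C4 forms as a new bond, and O2-C6 breaks. Four further bonds change their order in the same step. C7-O2 rises to a double bond, and N8-C7 goes from a triple to a double bond. C6-C3 rises to a double bond, and C3-C4 drops to a single bond.

Read as a structure, the product carries its isocyanate group on the methylene end: C4 is bonded to N8, N8 is double-bonded to C7, and C7 is double-bonded to O2, which is now the terminal atom. C7 keeps the same two neighbours throughout. The methyl group stays on C6, which now has one hydrogen, that methyl group and its double bond to C3, and no oxygen. The methyl group and C4 are drawn trans across that double bond, and the product has no stereocentre.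

At the saddle point the reacting atoms form a ring of six atoms: O2, C7, N8, C4, C3 and C6.

How far a bond has come means the share that it has made of its change in Wiberg bond order between the path's two ends; energies are electronic, at B3LYP-D3(BJ)/def2-SVP, in the gas phase, counted from the minimum at the reactant end of the path. This step's barrier is 13.1 kcal/mol and its reaction energy -29.7 kcal/mol. At the saddle point N8-C4 measures 2.46 Å (bond order 0.17) and O2-C6 measures 2.04 Å (bond order 0.33).

39%: so far, on the mean, the two forming and breaking bonds have come at the saddle point; over 162 steps of the class, computed alike, the median is 38%, and the middle eight tenths run from 34% to 41%: this step lies inside that span. Halved at the median of their reaction energies, -29.8 kcal/mol, these steps show a median of 36% at the saddle points of the more downhill half and of 40% in the other half: in this class the bonds have come less far at the saddle points of the more downhill steps; this step is of the less downhill half. The 87 classes computed alike, cut in three by their median reaction energies: in the most downhill third (-107.9 kcal/mol to -31.5 kcal/mol) the classes' saddle points lie at a median of 27%, in the middle third at 39%, in the third at the uphill end (-9.5 kcal/mol to +39.7 kcal/mol) at 51%; this step's class, at -29.8 kcal/mol, is of the middle third; for related steps textbooks know this direction, the more downhill the earlier the saddle point, as the Hammond postulate. A next step of this step's class has 4 points to allow for around the class's median: eight of ten or more of its steps keep within that; less far the more downhill that next step is.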